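`c1ccc([N+:3](=[CH2:6])[O-:7])cc1.N#CC[C:1]#[CH:4]`

Two new bonds have to be made in this step, C6-C1 and O7-C4, and nothing is drawn as breaking outright. The reaction as drawn is `c1ccc([N+:3](=[CH2:6])[O-:7])cc1.N#CC[C:1]#[CH:4]>>N#CC[C:1]1=[CH:4][O:7][N:3](c2ccccc2)[CH2:6]1`. As drawn, from left to right, this step is a 1,3-dipolar cycloaddition of a nitrone to an alkyne. In the nitrone the phenyl group sits on N3, which carries a positive formal charge. N3 holds the methylene carbon C6 by a double bond and the negatively charged oxygen O7 by a single bond. The alkyne has its carbon-carbon triple bond at the end of its chain: C4 carries the hydrogen, and C1 carries a methylene group with the cyano group on it. C6 ends up bonded to C1, and O7 ends up bonded to C4. C6-N3 drops to a single bond. C1-C4 is drawn triple on the left of the arrow and double on the right. The drawn product holds a five-membered ring. In that ring N3 has three single bonds, to O7, to C6 and to the phenyl group, and the formal charges on N3 and O7 are gone. C4 keeps its hydrogen, and C1 keeps its side chain.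

Two distances are the ones to follow, the gap between C6 and C1 and the gap between O7 and C4. For planning, what I want from the calculation is the height of the climb and where on the path the top comes. From here on, read every energy as electronic energy at B3LYP-D3(BJ)/def2-SVP in the gas phase unless the sentence names something else, and every barrier as measured from the complex of the two partners. As for the bonds, by bond order is meant the Wiberg bond order in the IAO basis, by charge the IAO charge.

Take the pairs C6 with C1 and O7 with C4: once 3% of the stretch of the path in which the bonds change lies behind, the electronic energy at B3LYP-D3(BJ)/def2-SVP in the gas phase has come to 7.3 kcal/mol above the complex of the two partners; C6-C1 measures 2.69 Å (bond order 0.06), O7-C4 measures 2.47 Å (0.08). Where does the transition state lie? The transition state comes at 38% of the stretch of the path in which the bonds change. How far have the two forming bonds come at that point? At the transition state the two forming bonds stand, on average, at 29% of their change in bond order; under 40% counts as early and over 60% as late, so it is early; the per cent of the stretch measures something else, the place on the way. How high is the climb? The path itself has a 14.2 kcal/mol barrier at B3LYP-D3(BJ)/def2-SVP in the gas phase, in electronic energy, above the complex of the two partners. Beside it stands a 17.2 kcal/mol barrier at ωB97M-V/def2-TZVP//B3LYP-D3(BJ)/def2-SVP in the gas phase, in electronic energy, above the complex of the two partners. The path runs in one stage.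

Now look again at C6 and C1, and at O7 and C4: once 52% of the stretch of the path in which the bonds change lies behind, the electronic energy at B3LYP-D3(BJ)/def2-SVP in the gas phase has come to 11.2 kcal/mol above the complex of the two partners; C6-C1 measures 2.04 Å (bond order 0.53), O7-C4 measures 1.99 Å (0.48). The path goes on beyond the point at 52% of that stretch: the energy there is still 57.5 kcal/mol above the minimum at the product end of the path. The step carries a reaction energy of -46.3 kcal/mol at B3LYP-D3(BJ)/def2-SVP in the gas phase, in electronic energy, between the minima at the two ends of the path.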